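`[c:1]1c(OC[CH:9]=[CH2:5])c(=O)c(cc(C(c2cccc(c2)Br)=O)c1C)O`

C5-C1 is the bond to be made in `[c:1]1c(OC[CH:9]=[CH2:5])c(=O)c(cc(C(c2cccc(c2)Br)=O)c1C)O>>Brc1cc(ccc1)C(=O)c1c([c:1]2[CH2:5][CH:9]COc2c(c(c1)O)=O)C`. No bond has to break outright, and C5-C9 turns into a single bond. This is a six-membered ring closure by an aryl radical on an allyl group.

The carbon ring of the reactant has seven members, and it carries a ring carbonyl, a hydroxyl group, a methyl group and a bromobenzoyl group. C1 is the ring carbon that bears neither hydrogen nor group, and it is the radical site. One neighbour of C1 carries the methyl group, and the other carries the allyl oxygen. C5 is the terminal methylene carbon of the allyl group, and C9 is its inner carbon. The new ring runs from C1 through C5, C9, the oxygen-bound methylene carbon and the oxygen, back to the ring carbon beside C1. In the product the unpaired electron sits on C9.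

Reading this as a synthetic chemist, I want to know how close C5 and C1 sit at the transition state. How much has the C5-C9 double bond stretched there? How high does the barrier lie, and where does the step finish?

The optimised saddle point has C5-C1 of length 2.31 Å at the transition state, against C5-C1 measuring 1.53 Å at the path's end. For the double bond, the computation returns C5-C9 at 1.32 Å at the reactant end, C5-C9 measuring 1.34 Å at the saddle point and C5-C9 measuring 1.49 Å at the product end.

Now the energies: gas-phase electronic energy is meant, measured from the minimum at the start of the path. OrbMol v2 (a neural network potential) supplied the energies and geometries. The ring closure faces a barrier that comes to 8.7 kcal/mol. For the finish of the step, the calculation returns a -26.2 kcal/mol reaction energy between the minima at either end. The path was traced from a single initial conformer. The potential mimics ωB97M-V in def2-TZVPD.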